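`C[C:1]#[N+:8][O-:2].CC(=O)[N:9]=[C:7]=O`

What does the group on N9 do to this ring closure? I write the acetyl member out: `C[C:1]#[N+:8][O-:2].CC(=O)[N:9]=[C:7]=O>>CC(=O)[n:9]1[c:1](C)[n:8][o:2][c:7]1=O`. The methyl member starts from the same `C[C:1]#[N+:8][O-:2]` and takes `C[N:9]=[C:7]=O` as its partner. Now I read the drawing. In `C[C:1]#[N+:8][O-:2]`, C1 and O2 are the ends of the chain C1, N8, O2. In the partner, N9 and C7 are bonded to each other. Two bonds form, C1-N9 and O2-C7. The product holds a five-membered ring of C1, N8, O2, C7 and N9.

Now the change. Methyl or acetyl stands on N9, and nothing else differs. N9 itself gains a bond. The group therefore sits directly on a reacting atom. C7, the partner's other reacting atom, is its neighbour. I commit to that description and ask three things. Does the barrier respond to the swap? Does C1-N9, the bond at the changed atom, respond? Does O2-C7, one atom away, respond?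

The barrier comes up now, and I fix the convention for energies: the level is ωB97M-V/def2-TZVP//B3LYP-D3(BJ)/def2-SVP in the gas phase, the energies are given in electronic energy and a barrier is counted from the separated molecules, unless something else is named. In the calculation, going from the methyl member to the acetyl member lowers the barrier in electronic energy above the separated molecules at ωB97M-V/def2-TZVP//B3LYP-D3(BJ)/def2-SVP in the gas phase by 6.5 kcal/mol, from 21.3 kcal/mol to 14.8 kcal/mol.

I take that number and go on to the transition state of each member. By bond order is meant the Wiberg bond order in the IAO basis, by charge the IAO charge, at B3LYP-D3(BJ)/def2-SVP. N9 carries the group. The bond to ask about now is C1-N9. How far has it come in each member? Computed side by side, the two members are about the same in the share of its change in bond order that C1-N9 has made and the charge on C7, all at the transition state.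

Then O2-C7, one atom away. How far has this bond come? The share of its change in bond order that O2-C7 has made at the transition state of the methyl member, 22%, is smaller than that at the transition state of the acetyl member, 32%. How do the two new bonds stand in the methyl member? C1-N9 and O2-C7 are about equally far along at the transition state of the methyl member. Where on the path do the two saddle points lie? The transition state is early in both members.

Now the charges, atom by atom. N9 carries the group, and the charge on N9 at the transition state of the acetyl member, -0.37 e, is more negative than that at the transition state of the methyl member, -0.32 e. C1 is its bonding partner, and the charge on C1 at the transition state of the acetyl member, 0.19 e, is more positive than that at the transition state of the methyl member, 0.12 e. O2 belongs to the other new bond, and the charge on O2 at the transition state of the acetyl member, -0.33 e, is more positive than that at the transition state of the methyl member, -0.37 e.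

Where does the step end? The reaction energy in electronic energy between the separate, relaxed molecules of the two sides at ωB97M-V/def2-TZVP//B3LYP-D3(BJ)/def2-SVP in the gas phase for the acetyl member, -57.4 kcal/mol, is higher than that for the methyl member, -60.0 kcal/mol. I take one more look at the two members. The barrier in electronic energy above the separated molecules at B3LYP-D3(BJ)/def2-SVP in the gas phase for the methyl member, 19.6 kcal/mol, is higher than that for the acetyl member, 12.9 kcal/mol.

Does the barrier go along with the share of its change in bond order that O2-C7 has made?

In this pair the lower barrier in electronic energy above the separated molecules at ωB97M-V/def2-TZVP//B3LYP-D3(BJ)/def2-SVP in the gas phase goes with the larger share of its change in bond order that O2-C7 has made at the transition state.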